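Which bonds change in `Cc1ccc([SiH2:4][C:3](C)=[O:6])cc1>>Cc1ccc([SiH2:4][O:6][C:3]C)cc1`, how high is the barrier of this step, and where does that barrier stand among the steps of its class?

Si4-O6 has to be made and Si4-C3 has to be broken, and C3-O6 drops to a single bond in the same step. As drawn, from left to right, this step is a 1,2-shift of silicon from carbon to oxygen in an acylsilane.

In the reactant, C3 is the carbonyl carbon of an acetyl group. It has three neighbours: O6 through a double bond, and a methyl carbon and Si4 through single bonds. Si4 has four single bonds, to C3, to two hydrogens and to a carbon of a six-membered benzene ring. That ring carries a methyl group at the position para to silicon, which makes the aryl group on Si4 a para-tolyl group. O6 has C3 as its one neighbour, and the drawing shows no formal charge on any atom. Si4 and O6 are both attached to C3 and share no bond with each other. The step joins these two neighbours of C3 and detaches Si4 from C3. The methyl group on C3 and the two hydrogens and the para-tolyl group on Si4 keep their bonds, and the bonds of the ring are the same on both sides.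

In the product, the new Si4-O6 bond gives Si4 an oxygen neighbour in place of C3, O6 now bears Si4 and C3 through two single bonds, and C3 bears two bonds, to O6 and to its methyl group, as a neutral carbene carbon.

Gas phase, electronic energies, barriers from the reactant at its lowest located minimum; the geometries come from B3LYP-D3(BJ)/def2-SVP.

The barrier of this step: 34.4 kcal/mol at B3LYP/def2-SVP; 35.0 kcal/mol at B3LYP-D3(BJ)/def2-SVP; the move, +0.6 kcal/mol.

Of its class 43 steps are computed alike: for them that move has a median of +1.4 kcal/mol, and eight of ten lie between +0.5 kcal/mol and +2.1 kcal/mol: this step lies inside that span.

The barrier at B3LYP/def2-SVP with the class's median added came within 0.9 kcal/mol of the barrier at B3LYP-D3(BJ)/def2-SVP in eight of ten or more of these steps: allow for as much on a next step of the class.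

This step's own sum, 35.8 kcal/mol, misses its barrier at B3LYP-D3(BJ)/def2-SVP by 0.8 kcal/mol: within the allowance; without the median added the miss is 0.6 kcal/mol; this step is one of the 43 steps counted. This step's barrier is better taken from ωB97M-V/def2-TZVP, which on the same geometries gives 27.4 kcal/mol.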